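Bonds to make and break, as drawn in `CO/[C:3](=[N:9]\C)[N-:8][N+:1]#[C:2]C1CCC1>>CO[c:3]1[n:9](C)[c:2](C2CCC2)[n:1][n:8]1`: C2-N9 forms, and nothing breaks. The step drawn here, read from left to right, is a ring closure of an N-imidoyl nitrile imine to a 4H-1,2,4-triazole. Reading the left side for myself: C3 carries the methoxy group, N9 carries a methyl group and is double-bonded to C3, N8 holds the formal negative charge, N1 holds the formal positive charge, and C2 carries the cyclobutyl group and is tied to N1 by a triple bond. The chain runs C2, N1, N8, C3, N9, and its two ends are the atoms to join. The product `CO[c:3]1[n:8][n:1][c:2](C2CCC2)[n:9]1C` has a five-membered ring of three nitrogens and two carbons. Write that ring with alternating double bonds, and C3-N9 drops to a single bond and N8-C3 rises to a double bond. C2-N1 is drawn triple on the left and double on the right.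

The saddle point and the minima on both sides were optimised at B3LYP-D3(BJ)/def2-SVP in gas phase, and every other level here is a single point on those structures. How high is the barrier to closing C2-N9? What reaction energy comes with it? How far apart are the numbers from level to level?

What follows is electronic energy at B3LYP-D3(BJ)/def2-SVP in the gas phase, with each barrier counted from the reactant at its lowest located minimum, wherever nothing else is named. Starting with the level of the geometry, the calculation finds a barrier of 5.9 kcal/mol at B3LYP-D3(BJ)/def2-SVP in the gas phase, in electronic energy, above the reactant at its lowest located minimum. The reaction energy for the closure is a -52.1 kcal/mol reaction energy at B3LYP-D3(BJ)/def2-SVP in the gas phase, in electronic energy, between the reactant and the product, each at its lowest located minimum.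

Next, keep the basis set and change the functional. On those geometries the closure comes to a barrier of 5.7 kcal/mol at ωB97X-D/def2-SVP//B3LYP-D3(BJ)/def2-SVP in the gas phase, in electronic energy, above the reactant at its lowest located minimum. For the reaction energy, the same structures give a -59.8 kcal/mol reaction energy at ωB97X-D/def2-SVP//B3LYP-D3(BJ)/def2-SVP in the gas phase, in electronic energy, between the reactant and the product, each at its lowest located minimum. How far is that barrier from the reference? With B3LYP-D3(BJ)/def2-SVP as the reference, ωB97X-D/def2-SVP//B3LYP-D3(BJ)/def2-SVP moves the barrier, counted from the reactant at its lowest located minimum, by no more than 0.2 kcal/mol, in electronic energy in the gas phase: the two values count as about the same.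

Now change functional and basis set at once. The ring closure then has a barrier of 4.7 kcal/mol at PBE0-D3(BJ)/def2-TZVP//B3LYP-D3(BJ)/def2-SVP in the gas phase, in electronic energy, above the reactant at its lowest located minimum. Its reaction energy comes out as a -57.0 kcal/mol reaction energy at PBE0-D3(BJ)/def2-TZVP//B3LYP-D3(BJ)/def2-SVP in the gas phase, in electronic energy, between the reactant and the product, each at its lowest located minimum. Same question about the reference barrier. With B3LYP-D3(BJ)/def2-SVP as the reference, PBE0-D3(BJ)/def2-TZVP//B3LYP-D3(BJ)/def2-SVP gives a barrier, counted from the reactant at its lowest located minimum, that is 1.2 kcal/mol lower, in electronic energy in the gas phase.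

One more level remains, again with both changed. Here the closure of the ring has a barrier of 4.1 kcal/mol at ωB97M-V/def2-TZVP//B3LYP-D3(BJ)/def2-SVP in the gas phase, in electronic energy, above the reactant at its lowest located minimum. The step ends at a -59.0 kcal/mol reaction energy at ωB97M-V/def2-TZVP//B3LYP-D3(BJ)/def2-SVP in the gas phase, in electronic energy, between the reactant and the product, each at its lowest located minimum. Once more, the distance from the reference barrier. With B3LYP-D3(BJ)/def2-SVP as the reference, ωB97M-V/def2-TZVP//B3LYP-D3(BJ)/def2-SVP gives a barrier, counted from the reactant at its lowest located minimum, that is 1.8 kcal/mol lower, in electronic energy in the gas phase.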